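`C/[N+:8]([O-:2])=[CH:1]/c1ccccc1F.[CH:6]#[CH:7]`

Five atoms make up the ring in which the bonds change: C1, N8, O2, C7 and C6, in the reaction `C/[N+:8]([O-:2])=[CH:1]/c1ccccc1F.[CH:6]#[CH:7]>>C[N:8]1[O:2][CH:7]=[CH:6][C@@H:1]1c1ccccc1F`. C1 carries the fluorinated benzene ring, and N8 carries the methyl group. The new bonds C1-C6 and O2-C7 close the ring. C1-N8 drops to a single bond. C6 and C7, joined by a triple bond in `C#C`, are joined by a double bond in `CN1OC=C[C@@H]1c1ccccc1F`.

As drawn, from left to right, this step is a 1,3-dipolar cycloaddition of a nitrone to an alkyne.

How high is the climb to the saddle point, and can a single number say it? Unless the sentence names something else, read every energy as electronic energy at ωB97M-V/def2-TZVP on geometries from B3LYP-D3(BJ)/def2-SVP in the gas phase and every barrier as measured from the separated molecules. Read that way, the step has a barrier of 15.3 kcal/mol at ωB97M-V/def2-TZVP//B3LYP-D3(BJ)/def2-SVP in the gas phase, in electronic energy, above the separated molecules.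

What happens to this figure once the molecules vibrate? Zero-point energy is the vibrational energy that a molecule keeps even at absolute zero. With it included, the step has a barrier of 16.3 kcal/mol at ωB97M-V/def2-TZVP//B3LYP-D3(BJ)/def2-SVP in the gas phase, in electronic energy with zero-point energy, above the separated molecules.

What does enthalpy make of the same saddle point? The calculation finds a barrier of 15.4 kcal/mol at ωB97M-V/def2-TZVP//B3LYP-D3(BJ)/def2-SVP in the gas phase, in enthalpy, above the separated molecules.

And free energy? The same two ends and the same saddle point now give a barrier of 26.5 kcal/mol at ωB97M-V/def2-TZVP//B3LYP-D3(BJ)/def2-SVP in the gas phase, in free energy (harmonic, 1 atm), above the separated molecules.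

Does the treatment of the low modes count? Handling them differently gives a barrier of 26.8 kcal/mol at ωB97M-V/def2-TZVP//B3LYP-D3(BJ)/def2-SVP in the gas phase, in free energy (low modes after Grimme, 1 atm), above the separated molecules.

What does the standard state do? The harmonic treatment, with the new standard state, comes to a barrier of 24.6 kcal/mol at ωB97M-V/def2-TZVP//B3LYP-D3(BJ)/def2-SVP in the gas phase, in free energy (harmonic, 1 M), above the separated molecules. The low-mode treatment, with that same standard state, comes to a barrier of 24.9 kcal/mol at ωB97M-V/def2-TZVP//B3LYP-D3(BJ)/def2-SVP in the gas phase, in free energy (low modes after Grimme, 1 M), above the separated molecules.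

What if the structures stay as they are and only the method for the energy changes? Keeping the structures of the saddle point and of the minima on both sides as B3LYP-D3(BJ)/def2-SVP gave them, the barrier in electronic energy above the separated molecules in the gas phase is 11.5 kcal/mol at B3LYP-D3(BJ)/def2-SVP, 10.7 kcal/mol at B3LYP-D3(BJ)/6-31G(d), 12.5 kcal/mol at M06-2X/6-31G(d), 16.7 kcal/mol at ωB97X-D/6-311+G(d,p) and 15.3 kcal/mol at ωB97M-V/def2-TZVP.

How does each method stand against the one that made the geometries? Take them in turn. From B3LYP-D3(BJ)/def2-SVP to B3LYP-D3(BJ)/6-31G(d)//B3LYP-D3(BJ)/def2-SVP the barrier, counted from the separated molecules, moves by 0.8 kcal/mol: the two values count as about the same; both barriers are in electronic energy in the gas phase. Next, from B3LYP-D3(BJ)/def2-SVP to M06-2X/6-31G(d)//B3LYP-D3(BJ)/def2-SVP the barrier, counted from the separated molecules, moves by 1.0 kcal/mol: the two values count as about the same; both barriers are in electronic energy in the gas phase. Last, from B3LYP-D3(BJ)/def2-SVP to ωB97X-D/6-311+G(d,p)//B3LYP-D3(BJ)/def2-SVP the barrier, counted from the separated molecules, rises by 5.2 kcal/mol; both barriers are in electronic energy in the gas phase.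

Where does the step lead, once the ring of C1, N8, O2, C7 and C6 is closed? The step ends with a reaction energy of -37.9 kcal/mol at B3LYP-D3(BJ)/def2-SVP in the gas phase, in electronic energy, between the minima at the two ends of the path. The same minima have a reaction energy of -42.4 kcal/mol at ωB97M-V/def2-TZVP//B3LYP-D3(BJ)/def2-SVP in the gas phase, in electronic energy, between the minima at the two ends of the path.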